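Student: Which bonds have to be made and broken in `C1CC1[N+:9](=[CH2:5])[O-:8].O=C1OC[CH:2]=[CH:1]1>>O=C1OC[C@@H:2]2[O:8][N:9](C3CC3)[CH2:5][C@H:1]12`, and what does the calculation give for the barrier of this step?

Tutor: Two bonds have to be made, C5-C1 and O8-C2. The step drawn here, read from left to right, is a 1,3-dipolar cycloaddition of a nitrone to an alkene. The nitrone is `[CH2:5]=[N+:9]([O-:8])C1CC1`. N9 carries the positive formal charge and O8 the negative one, N9 is double-bonded to the methylene carbon C5, and a cyclopropyl group stands on N9. The alkene is `O=C1[CH:1]=[CH:2]CO1`, a five-membered cyclic ester. C1 is bonded to the carbonyl carbon of the ester group, and C2 to the ring's methylene carbon, which carries the ring oxygen. C1 and C2 bear one hydrogen each. No bond has to be broken outright: C5-N9 drops to a single bond, and so does C1-C2. The product is `O=C1OC[C@@H:2]2[O:8][N:9](C3CC3)[CH2:5][C@H:1]12`, in which O8, N9, C5, C1 and C2 make up a new five-membered ring that shares C1 and C2 with the cyclic ester, and the formal charges on N9 and O8 are gone.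

Every barrier is taken from the separated molecules; nothing was optimised in a solvent model: the gas-phase geometries are kept, and the energy in such a model is computed on them as they are; the level is B3LYP-D3(BJ)/def2-SVP throughout, and the kind of energy is electronic. From the gas phase to a conductor-like polarizable continuum model of toluene this step's barrier goes from 6.3 kcal/mol to 7.4 kcal/mol; the shift with the change of medium is +1.1 kcal/mol. Across the 489 steps counted in this class, eight of ten shifts lie from +0.9 kcal/mol to +2.4 kcal/mol, around a median of +1.6 kcal/mol; this step is one of the counted; it lies within that span. If a further step of this class is in question, the barrier in the conductor-like model of toluene is estimated as the one in the gas phase plus 1.6 kcal/mol, in most cases within 0.8 kcal/mol, the span's greatest distance from the median; the margin speaks of the shift alone and leaves open whether the continuum model is right. Worked through for this step, 6.3 kcal/mol plus 1.6 kcal/mol equals 7.9 kcal/mol, while the conductor-like model of toluene gives 7.4 kcal/mol; the gap, 0.5 kcal/mol, lies inside the margin; had nothing been added, 1.1 kcal/mol would lie between the two.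

How often such an estimate holds was counted on some computed cases of the class; for further cases it may hold less often.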